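The bonds that have to be made and broken can be read from the labelled reaction `CCC(=O)[C:2]1([C:9](=O)[N-:6][Br:1])CCC1>>CCC(=O)[C:2]1([N:6]=[C:9]=O)CCC1.[Br-:1]`. C2-N6 forms, while C2-C9 and N6-Br1 break; one bond is made and two are lost. C9-N6 rises to a double bond. The step drawn here, read from left to right, is a Hofmann rearrangement of an N-haloamide anion to an isocyanate and a halide ion. The reactant is an anion with a four-membered carbon ring. C2 is the ring atom that carries two carbonyl groups: the ketone side chain and the carbonyl carbon C9. N6 stands on C9, holds the formal negative charge and bears the bromine Br1. On the product side N6 is bonded to C2 and to C9, and C9 keeps its oxygen, which gives the isocyanate group on the ring. Br1 leaves as bromide, which now carries the negative charge. The ring and the ketone side chain appear unchanged on both sides of the arrow. One saddle point joins these two ends, and several questions stand open about its height. How high does it lie? From which starting point is that height counted? How far does the figure move between levels of theory on unchanged geometries? The setting, unless another is named: electronic energy, ωB97M-V/def2-TZVP//B3LYP-D3(BJ)/ma-def2-SVP (with p functions on hydrogen), a conductor-like polarizable continuum model of water, with a barrier measured from the reactant at its lowest located minimum; the geometries were optimised in that medium too. For this step the calculation arrives at a barrier of 20.0 kcal/mol above the reactant at its lowest located minimum, in electronic energy at ωB97M-V/def2-TZVP//B3LYP-D3(BJ)/ma-def2-SVP (with p functions on hydrogen) in a conductor-like polarizable continuum model of water. The path has a starting point of its own, the minimum at its reactant end. Counted from there, the step shows a barrier of 20.0 kcal/mol above the minimum at the reactant end of the path, in electronic energy at ωB97M-V/def2-TZVP//B3LYP-D3(BJ)/ma-def2-SVP (with p functions on hydrogen) in a conductor-like polarizable continuum model of water. What do other levels of theory make of this saddle point? On the geometries optimised at B3LYP-D3(BJ)/ma-def2-SVP (with p functions on hydrogen), the saddle point's and those of the minima on both sides, the barrier in electronic energy above the reactant at its lowest located minimum in a conductor-like polarizable continuum model of water comes to 15.7 kcal/mol at B3LYP-D3(BJ)/ma-def2-SVP (with p functions on hydrogen), 14.0 kcal/mol at B3LYP-D3(BJ)/def2-TZVP, 17.4 kcal/mol at PBE0-D3(BJ)/def2-TZVP and 20.0 kcal/mol at ωB97M-V/def2-TZVP. Where does the step lead? The step has a -40.1 kcal/mol reaction energy between the minima at the two ends of the path, in electronic energy at ωB97M-V/def2-TZVP//B3LYP-D3(BJ)/ma-def2-SVP (with p functions on hydrogen) in a conductor-like polarizable continuum model of water. The path also shows a -42.9 kcal/mol reaction energy between the minima at the two ends of the path, in electronic energy at B3LYP-D3(BJ)/ma-def2-SVP (with p functions on hydrogen) in a conductor-like polarizable continuum model of water.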